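`C[SiH2:4][C:7](C1OCCO1)=[O:9]`

Start with what sits around the reacting atoms. C7 is a carbonyl carbon: it carries O9 as its double-bonded oxygen, a dioxolane ring on one side and silicon Si4 on the other. Si4 in turn bears a methyl group and two hydrogens. O9 has no neighbour other than C7. As drawn, the reaction is `C[SiH2:4][C:7](C1OCCO1)=[O:9]>>C[SiH2:4][O:9][C:7]C1OCCO1`. Si4 moves off C7 and ends up on O9, so the Si4-O9 bond forms and the Si4-C7 bond breaks. C7-O9 drops to a single bond. On the right, C7 holds only two bonds, one to O9 and one to the ring carbon.

The step drawn here, read from left to right, is a 1,2-shift of silicon from carbon to oxygen in an acylsilane.

From these structures one would expect C7 to end up as a divalent carbon in a high-energy species, so the transition state should lie late. The forecaster pictured silicon sliding across the carbonyl in contact with both C7 and O9. The forecaster reasoned that the two bond changes would be coupled, with neither one preceding the other. It concluded that the path would run in one stage through a single transition state, with no intermediate on the way. The forecaster judged that breaking the silicon-carbon bond and giving up the carbonyl pi bond would be costly, but that the strong new silicon-oxygen bond would offset the price.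

Now to the calculation. What follows is electronic energy at B3LYP-D3(BJ)/def2-SVP in the gas phase, with each barrier counted from the minimum at the reactant end of the path, wherever nothing else is named. By bond order is meant the Wiberg bond order in the IAO basis, by charge the IAO charge.

The first place to look is Si4, with its distances to O9 and C7. The point at 1% of the stretch of the path in which the bonds change has an electronic energy at B3LYP-D3(BJ)/def2-SVP in the gas phase of 32.3 kcal/mol above the minimum at the reactant end of the path, with 2.17 Å for Si4-O9 (bond order 0.13), 1.93 Å for Si4-C7 (0.81).

Where does the transition state lie? 32% of the stretch of the path in which the bonds change lies before the transition state. The blind forecast that the transition state would be late does not hold: the two forming and breaking bonds have made 51% of their change in bond order at the transition state, on average: by that measure (under 40% early, over 60% late) it is central; where it lies on the way, in per cent of the stretch, is another measure.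

How high is that saddle point? The calculation gives a barrier of 33.1 kcal/mol in electronic energy above the minimum at the reactant end of the path at ωB97M-V/def2-TZVP//B3LYP-D3(BJ)/def2-SVP in the gas phase. For the path itself the figure is a barrier of 40.5 kcal/mol in electronic energy above the minimum at the reactant end of the path at B3LYP-D3(BJ)/def2-SVP in the gas phase. The blind forecast of 27.0 kcal/mol for the barrier in electronic energy above the minimum at the reactant end of the path at B3LYP-D3(BJ)/def2-SVP in the gas phase came out 13.5 kcal/mol too low.

What about the sequence of Si4-O9 and Si4-C7? The blind forecast that the two bonds would change together along the path is left without a verdict here.

And how many stages does the path have? The forecast that the path would run in one stage holds: the path has a single stage.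

Now back to Si4 on the far side of the saddle point, with the same two distances to O9 and C7. The point at 99% of the stretch of the path in which the bonds change has an electronic energy at B3LYP-D3(BJ)/def2-SVP in the gas phase of 35.9 kcal/mol above the minimum at the reactant end of the path, with 1.75 Å for Si4-O9 (bond order 0.63), 2.47 Å for Si4-C7 (0.11). The balance for the step is a reaction energy of 35.2 kcal/mol in electronic energy between the minima at the two ends of the path at B3LYP-D3(BJ)/def2-SVP in the gas phase. On the same geometries the more reliable ωB97M-V/def2-TZVP gives this step a reaction energy of +28.1 kcal/mol.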